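The forecaster could see the two structures, the bonds that change, the level and the medium; it could see no number of the calculation. The step is drawn as `CC(C)C[SiH2:3][N:6](C)[C:9](C)=[O:4]>>CC(C)C[SiH2:3][O:4]/[C:9](C)=[N:6]/C`. The step drawn here, read from left to right, is a 1,3-shift of a silyl group from nitrogen to oxygen.

On the left, Si3 carries two hydrogens, an alkyl chain and N6. N6 also bears a methyl group and C9, and C9 carries a methyl group and a double bond to O4. On the right, silicon is bonded to O4. Si3-O4 forms and Si3-N6 breaks, while N6-C9 rises to a double bond and C9-O4 drops to a single bond.

What has to be known to judge such a drawing? A careful reader wants the distances at the saddle point, the way the bonding is divided there, and the height of the climb.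

From the structures alone, the forecaster pictured silicon swinging from N6 to O4 through a cyclic transition state. It reasoned that silicon would stand partly bonded to both atoms. The forecaster reasoned that the cyclic arrangement and the stretching of Si3-N6 would set the barrier, and it guessed a figure for that barrier. It also guessed a length for Si3-N6 and one for Si3-O4 at the transition state. The forecaster argued that the ring geometry would force near-equal partial bonds, so the transition state should be central.

Does the path really pass through one saddle point? The optimised structure has a single imaginary frequency of 229i cm-1. The path runs in one stage.

How far apart do the atoms stand there? The bond that breaks starts with Si3-N6 measuring 1.80 Å at the reactant end of the path. The saddle point has Si3-N6 measuring 2.00 Å at the transition state. The forecast of 2.10 Å for Si3-N6 proved 0.10 Å too long, which counts as a hit.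

On the oxygen side, the path finishes with Si3-O4 measuring 1.72 Å at the product end of the path. The saddle point in the calculation has Si3-O4 measuring 1.96 Å at the transition state. The forecast of 2.05 Å for Si3-O4 proved 0.09 Å too long, which counts as a hit.

Distances leave open how much bonding remains at each contact. Bond orders are Wiberg bond orders in the IAO basis and charges are IAO charges, at B3LYP-D3(BJ)/def2-SVP. The two contacts of silicon show a bond order of 0.43 for Si3-O4 at the transition state and a bond order of 0.48 for Si3-N6. On the carbon side, the calculation has a bond order of 1.52 for N6-C9 and a bond order of 1.31 for C9-O4.

Which motion carries the crossing of the saddle point? Along the imaginary mode, Si3-O4 makes up 62% of the stretching of the two forming and breaking bonds in the imaginary mode, and Si3-N6 makes up 38% of the stretching of the two forming and breaking bonds in the imaginary mode.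

How far has each bond travelled by then? Si3-O4 has covered 56% of the way to its product bond order at the transition state, and Si3-N6 has covered 43% of the way to its product bond order. The two forming and breaking bonds have made 49% of their change in bond order on average, with a synchronicity of 0.87 at the transition state. The blind forecast that the transition state would be central holds: the saddle point is central.

What happens to the charges on the three atoms? Silicon has a charge of 0.88 e on Si3 at the reactant end of the path, set against a charge of 0.91 e on Si3 at the transition state. Nitrogen has a charge of -0.43 e on N6 at the reactant end of the path, set against a charge of -0.35 e on N6 at the transition state. Oxygen has a charge of -0.49 e on O4 at the reactant end of the path, set against a charge of -0.53 e on O4 at the transition state.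

That leaves the energies. What follows is electronic energy at PBE0-D3(BJ)/def2-TZVP on geometries from B3LYP-D3(BJ)/def2-SVP in the gas phase, with each barrier counted from the minimum at the reactant end of the path, wherever nothing else is named. The step itself carries a reaction energy that comes to 4.5 kcal/mol in electronic energy between the minima at the two ends of the path at PBE0-D3(BJ)/def2-TZVP//B3LYP-D3(BJ)/def2-SVP in the gas phase.

Does a continuum around the molecule alter the climb? At B3LYP-D3(BJ)/def2-SVP, in electronic energy, the SMD (solvation model based on density) continuum model of acetonitrile in place of the gas phase moves the barrier, counted from the reactant at its lowest located minimum, by 0.7 kcal/mol: the two values count as about the same. At B3LYP-D3(BJ)/def2-SVP, in electronic energy, the SMD (solvation model based on density) continuum model of toluene in place of the gas phase moves the barrier, counted from the reactant at its lowest located minimum, by 0.4 kcal/mol: the two values count as about the same.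

And how high is the saddle point at each level? On the geometries optimised at B3LYP-D3(BJ)/def2-SVP, the saddle point's and those of the minima on both sides, the barrier in electronic energy above the minimum at the reactant end of the path in the gas phase comes to 14.5 kcal/mol at B3LYP-D3(BJ)/def2-SVP, 13.5 kcal/mol at M06-2X/6-31G(d), 12.2 kcal/mol at ωB97M-V/def2-TZVP, 14.4 kcal/mol at ωB97X-D/def2-SVP and 11.8 kcal/mol at PBE0-D3(BJ)/def2-TZVP. The blind forecast of 24.0 kcal/mol for the barrier in electronic energy above the minimum at the reactant end of the path at PBE0-D3(BJ)/def2-TZVP//B3LYP-D3(BJ)/def2-SVP in the gas phase proved 12.2 kcal/mol too high.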